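The drawing `C/[C:2](=[N:1]/O)[O:3][CH:8]=O>>C[C:2]([N:1](O)[CH:8]=O)=[O:3]` puts a methyl group and two heteroatoms on C2, a hydroxyl group on N1, and a hydrogen and a doubly bonded oxygen on C8. The steps classed with this one are steps that start from one molecule, taken from two public data sets and computed anew; they share one pattern of bonds with it: a carbon-nitrogen bond forms, a carbon-oxygen bond breaks, a carbon-oxygen single bond becomes a double bond and a carbon-nitrogen double bond becomes a single bond. Membership goes by the changing bonds and by which of them share an atom, not by what else the molecule bears; the largest member has 9 non-hydrogen atoms. In the reactant, C2 carries a double bond to N1 and a single bond to O3, and O3 links C2 to C8, the carbon of a formyl group. N1 has two neighbours, C2 and the hydroxyl oxygen. The reacting atoms run as a chain from N1 through C2 and O3 to C8, and the two ends of this chain are the atoms that become bonded. N1-C8 forms and C8-O3 breaks; C2-O3 rises to a double bond and N1-C2 drops to a single bond. At the saddle point N1, C2, O3 and C8 form a ring of four atoms. The product `C[C:2](=[O:3])[N:1](O)[CH:8]=O` is new at its nitrogen: N1 bears three groups, namely the hydroxyl group, the formyl group through the new bond to C8, and an acetyl group, whose carbon C2 now holds O3 as its carbonyl oxygen. The two barriers told here count from the minimum at the reactant end of the path; in this class one molecule passes through the saddle point; all at B3LYP-D3(BJ)/def2-SVP in the gas phase, the geometries and harmonic frequencies too. A barrier with zero-point energy is the electronic barrier plus the change in the energy that vibrations retain at absolute zero. -2.0 kcal/mol: that is the correction of this step, whose barrier is 47.5 kcal/mol in electronic energy and 45.5 kcal/mol with zero-point energy. Over 46 counted steps of the class: a median correction of -2.1 kcal/mol, -3.1 kcal/mol to -1.1 kcal/mol for four in five; this step's correction lies inside that range. On a further step of the class take 2.1 kcal/mol off the electronic barrier and keep a margin of 1.0 kcal/mol: that held in at least four of five counted steps. 47.5 kcal/mol less 2.1 kcal/mol leaves 45.4 kcal/mol; computed: 45.5 kcal/mol; the gap, 0.1 kcal/mol, lies inside the margin.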